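Question: for the cycloaddition `F[C:6]([CH:2]=[CH2:5])=[CH2:4].O=C/[CH:1]=[CH:9]/Cl>>O=C[C@@H:1]1[CH2:5][CH:2]=[C:6](F)[CH2:4][C@H:9]1Cl`, what does "the barrier" mean, and which numbers can carry that name?

Begin with the structures. The diene `F[C:6]([CH:2]=[CH2:5])=[CH2:4]` carries a fluorine on C6, an inner carbon of the four-carbon chain; its two ends, C5 and C4, are methylene groups. In `O=C/[CH:1]=[CH:9]/Cl` the double bond C1-C9 bears the aldehyde group on C1 and chlorine on C9. Two bonds form, C5-C1 and C4-C9, and they give the six-membered ring of `O=C[C@@H:1]1[CH2:5][CH:2]=[C:6](F)[CH2:4][C@H:9]1Cl`. In the same step C2-C6 rises to a double bond, while C5-C2, C6-C4 and C1-C9 each drop to a single bond. At the saddle point the reacting atoms form a ring of six atoms; the approach is exo and the diene is s-cis.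

How high does this one saddle point lie, and how does the answer depend on the kind of energy, the level of theory and the medium? A convention is needed: unless something else is named, an energy here is an electronic energy at ωB97M-V/def2-TZVP on geometries from B3LYP-D3(BJ)/def2-SVP in the gas phase, and a barrier is counted from the separated molecules.

In that convention the calculation gives a barrier in electronic energy above the separated molecules at ωB97M-V/def2-TZVP//B3LYP-D3(BJ)/def2-SVP in the gas phase that comes to 18.9 kcal/mol.

Now the kind of energy. With the vibrational ground state included, there is a barrier in electronic energy with zero-point energy above the separated molecules at ωB97M-V/def2-TZVP//B3LYP-D3(BJ)/def2-SVP in the gas phase that comes to 20.5 kcal/mol. Thermal terms lead to a barrier in enthalpy above the separated molecules at ωB97M-V/def2-TZVP//B3LYP-D3(BJ)/def2-SVP in the gas phase that comes to 19.7 kcal/mol. The next quantity is a barrier in free energy (harmonic, 1 atm) above the separated molecules at ωB97M-V/def2-TZVP//B3LYP-D3(BJ)/def2-SVP in the gas phase that comes to 33.6 kcal/mol; as for the step from the bare energy, going from electronic energy to free energy (harmonic, 1 atm) at B3LYP-D3(BJ)/def2-SVP in the gas phase raises the barrier, counted from the separated molecules, by 14.7 kcal/mol.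

In the treatment of low modes after Grimme, the entropy of each vibration is placed between that of a harmonic oscillator and that of a free rotor, closer to the rotor the softer the vibration is, while zero-point energy and enthalpy remain harmonic. Treated this way, the same saddle point has a barrier in free energy (low modes after Grimme, 1 atm) above the separated molecules at ωB97M-V/def2-TZVP//B3LYP-D3(BJ)/def2-SVP in the gas phase that comes to 34.0 kcal/mol.

The standard state remains. With the harmonic entropies one finds a barrier in free energy (harmonic, 1 M) above the separated molecules at ωB97M-V/def2-TZVP//B3LYP-D3(BJ)/def2-SVP in the gas phase that comes to 31.8 kcal/mol, and with the interpolated ones a barrier in free energy (low modes after Grimme, 1 M) above the separated molecules at ωB97M-V/def2-TZVP//B3LYP-D3(BJ)/def2-SVP in the gas phase that comes to 32.1 kcal/mol.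

Next the level of theory, on unchanged geometries: with the saddle point and the minima on both sides kept as optimised at B3LYP-D3(BJ)/def2-SVP, the barrier in electronic energy above the separated molecules in the gas phase comes to 11.8 kcal/mol at B3LYP-D3(BJ)/def2-SVP, 18.2 kcal/mol at M06-2X/def2-TZVP, 19.9 kcal/mol at ωB97X-D/def2-TZVP and 18.9 kcal/mol at ωB97M-V/def2-TZVP. Against the level of the geometry itself, in electronic energy in the gas phase, the change from B3LYP-D3(BJ)/def2-SVP to M06-2X/def2-TZVP//B3LYP-D3(BJ)/def2-SVP raises the barrier, counted from the separated molecules, by 6.5 kcal/mol. Likewise, in electronic energy in the gas phase, the change from B3LYP-D3(BJ)/def2-SVP to ωB97X-D/def2-TZVP//B3LYP-D3(BJ)/def2-SVP raises the barrier, counted from the separated molecules, by 8.2 kcal/mol.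

Finally the medium. For toluene, going from the gas phase to a conductor-like polarizable continuum model of toluene at B3LYP-D3(BJ)/def2-SVP, in electronic energy, moves the barrier, counted from the separated molecules, by 0.5 kcal/mol, which counts as about the same, and going from the gas phase to the SMD (solvation model based on density) continuum model of toluene at B3LYP-D3(BJ)/def2-SVP, in electronic energy, moves the barrier, counted from the separated molecules, by 0.2 kcal/mol, which counts as about the same. For acetonitrile, going from the gas phase to a conductor-like polarizable continuum model of acetonitrile at B3LYP-D3(BJ)/def2-SVP, in electronic energy, moves the barrier, counted from the separated molecules, by 0.9 kcal/mol, which counts as about the same, and going from the gas phase to the SMD (solvation model based on density) continuum model of acetonitrile at B3LYP-D3(BJ)/def2-SVP, in electronic energy, moves the barrier, counted from the separated molecules, by 0.3 kcal/mol, which counts as about the same.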